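The bonds to be made and broken are named by the labels of `Fc1ccc([N:9]=[N+:7]=[N-:4])cc1.OC[C:5]#[CH:8]>>OC[c:5]1[n:9](-c2ccc(F)cc2)[n:7][n:4][cH:8]1`. As drawn, from left to right, this step is a 1,3-dipolar cycloaddition of an azide to an alkyne.

What are the two molecules? One is an aryl azide: a benzene ring with fluorine para to the azide chain, in which N9 is bonded to the ring, N7 stands in the middle with a formal positive charge and N4 stands at the end with a formal negative charge. The other is propargyl alcohol, whose triple bond joins C5, which bears the hydroxymethyl group, to C8, which bears a hydrogen.

Which bonds are made, and which broken? Two bonds form, N9-C5 and N4-C8, and no atom leaves its partner. The C5-C8 triple bond of the alkyne and the N9-N7 and N7-N4 double bonds of the azide become bonds of the new ring.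

What does the product look like? It is a triazole, a five-membered ring of C5, N9, N7, N4 and C8. The fluorinated aryl ring sits on N9 and the hydroxymethyl group on C5, two neighbouring ring atoms, and C8 carries the hydrogen.

Every barrier is taken from the separated molecules; the level is B3LYP-D3(BJ)/def2-SVP throughout, and the kind of energy is electronic; a solvent model enters by single points alone, on the geometries optimised in the gas phase. In the gas phase this step's barrier is 10.1 kcal/mol; in a conductor-like polarizable continuum model of toluene it is 11.7 kcal/mol; the shift with the change of medium is +1.6 kcal/mol. Looking at all 486 counted steps of this class, the shifts centre on a median of +1.1 kcal/mol, with eight of ten inside +0.6 kcal/mol to +1.7 kcal/mol; this step, itself counted, lies within that span. With a further step of the class in view, to get the barrier in the conductor-like model of toluene, add 1.1 kcal/mol to the one in the gas phase; the margin that goes with the estimate is 0.6 kcal/mol, the span's greatest distance from the median; the margin is as wide as the shift scatters in the class and says nothing of a model's accuracy; the margin of this class is larger than half of its median shift (0.6 kcal/mol against 1.1 kcal/mol): in eight of ten counted steps the barrier shifts the same way, by +0.6 kcal/mol at one end and +1.7 kcal/mol at the other. Worked through for this step, 10.1 kcal/mol plus 1.1 kcal/mol equals 11.2 kcal/mol; in the conductor-like model of toluene the calculation finds 11.7 kcal/mol; the two lie 0.5 kcal/mol apart, inside the margin; without the 1.1 kcal/mol of the rule the gap is 1.6 kcal/mol. B3LYP-D3(BJ)/def2-SVP puts this step's gas-phase barrier too low: on the same geometries ωB97M-V/def2-TZVP gives 17.7 kcal/mol.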